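In the reaction `CCC[C:5](/[CH:2]=[N:3]/C)=[C:8](\C)[CH3:4]>>CCC/[C:5](=[CH:2]/[NH:3]C)[C:8](C)=[CH2:4]`, C5 carries a propyl group and the carbon C2, and C2 is double-bonded to N3, which bears a methyl group. C5 is double-bonded to C8. C8 carries two methyl groups, and one of them, C4, holds the hydrogen H4.

What changes between the two sides? H4-N3 forms and H4-C4 breaks. C4-C8 rises to a double bond and C5-C2 rises to a double bond, while C8-C5 drops to a single bond and C2-N3 drops to a single bond. The step drawn here, read from left to right, is a [1,5] sigmatropic shift of hydrogen from a methyl group, cis to the imine carbon and facing the lone pair of nitrogen, to the nitrogen of a 1-azadiene, giving a dienamine.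

How high is the barrier to this shift, and which number stands for that height? Throughout, the level is ωB97M-V/def2-TZVP//B3LYP-D3(BJ)/def2-SVP in the gas phase, the energies are given in electronic energy and a barrier is counted from the reactant at its lowest located minimum, unless something else is named. On that footing the saddle point lies at a 32.4 kcal/mol barrier in electronic energy above the reactant at its lowest located minimum at ωB97M-V/def2-TZVP//B3LYP-D3(BJ)/def2-SVP in the gas phase.

What does zero-point energy do to this count? The calculation places the step at a 29.4 kcal/mol barrier in electronic energy with zero-point energy above the reactant at its lowest located minimum at ωB97M-V/def2-TZVP//B3LYP-D3(BJ)/def2-SVP in the gas phase. At B3LYP-D3(BJ)/def2-SVP in the gas phase, electronic energy with zero-point energy in place of electronic energy lowers the barrier, counted from the reactant at its lowest located minimum, by 3.0 kcal/mol.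

The next kind of energy is enthalpy. The enthalpy of activation is the heat content of the transition state minus that of the reactant, each with its vibrational and thermal energy included. Here the step has a 28.9 kcal/mol barrier in enthalpy above the reactant at its lowest located minimum at ωB97M-V/def2-TZVP//B3LYP-D3(BJ)/def2-SVP in the gas phase. At B3LYP-D3(BJ)/def2-SVP in the gas phase, enthalpy in place of electronic energy lowers the barrier, counted from the reactant at its lowest located minimum, by 3.5 kcal/mol.

Where does the free energy place the saddle point? The optimised structures lead to a 30.3 kcal/mol barrier in free energy (harmonic, 1 atm) above the reactant at its lowest located minimum at ωB97M-V/def2-TZVP//B3LYP-D3(BJ)/def2-SVP in the gas phase. At B3LYP-D3(BJ)/def2-SVP in the gas phase, free energy (harmonic, 1 atm) in place of electronic energy lowers the barrier, counted from the reactant at its lowest located minimum, by 2.1 kcal/mol.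

How much hangs on the treatment of the low modes? This count comes to a 30.1 kcal/mol barrier in free energy (low modes after Grimme, 1 atm) above the reactant at its lowest located minimum at ωB97M-V/def2-TZVP//B3LYP-D3(BJ)/def2-SVP in the gas phase. At B3LYP-D3(BJ)/def2-SVP in the gas phase, free energy (low modes after Grimme, 1 atm) in place of electronic energy lowers the barrier, counted from the reactant at its lowest located minimum, by 2.3 kcal/mol.

And the standard state? For the harmonic treatment, the step shows a 30.3 kcal/mol barrier in free energy (harmonic, 1 M) above the reactant at its lowest located minimum at ωB97M-V/def2-TZVP//B3LYP-D3(BJ)/def2-SVP in the gas phase. The other treatment of the low modes brings a 30.1 kcal/mol barrier in free energy (low modes after Grimme, 1 M) above the reactant at its lowest located minimum at ωB97M-V/def2-TZVP//B3LYP-D3(BJ)/def2-SVP in the gas phase.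

From where is the height counted? Every barrier so far starts at the reactant at its lowest located minimum. The minimum at the reactant end of the path is a starting point of its own. Counted from there, the saddle point stands at a 29.3 kcal/mol barrier in electronic energy above the minimum at the reactant end of the path at ωB97M-V/def2-TZVP//B3LYP-D3(BJ)/def2-SVP in the gas phase.

Where does the step lead once the hydrogen has reached N3?

The path has a reaction energy of 3.5 kcal/mol in electronic energy between the minima at the two ends of the path at B3LYP-D3(BJ)/def2-SVP in the gas phase.

The step has a reaction energy of 3.7 kcal/mol in electronic energy between the minima at the two ends of the path at ωB97M-V/def2-TZVP//B3LYP-D3(BJ)/def2-SVP in the gas phase.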